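In the reaction `CO[Si](OC)(OC)[C:1](=[CH2:7])/[CH:4]=[CH:9]\[CH3:5]>>CO[Si](OC)(OC)/[C:1]([CH3:7])=[CH:4]/[CH:9]=[CH2:5]`, the group on C1 is a trimethoxysilyl group, bonded through silicon, and C1 also carries the methylene end C7 by a double bond and the vinylic carbon C4 by a single bond. C4 and C9 each bear one hydrogen and are joined by a double bond. C9 carries the methyl group C5. As drawn, C1 and C5 stand on the same side of the double bond between C4 and C9, so the five carbons C7, C1, C4, C9 and C5 make up one chain with a cis double bond at its centre of reaction and a conjugated pair of double bonds. What can move along this chain? One end, C5, is a saturated carbon with three hydrogens, and the other end, C7, is an unsaturated carbon with two. The two sides of the drawn reaction give the answer: H5, one hydrogen of the methyl group, leaves C5 and ends up on C7. The step is a sigmatropic shift of hydrogen between the two end carbons of the chain. The carbon skeleton stays as it was, and the silicon stays on C1. C7 becomes a methyl group on C1, and C5 becomes a methylene end on C9. The double bonds of the product lie between C1 and C4 and between C9 and C5, so the product is again a conjugated diene, now with the silicon on an end carbon of the diene unit. In the product as drawn, C7 and C9 stand on the same side of the double bond between C1 and C4, and the silicon stands opposite C9.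

Each number in a solvent rests on single points at the gas-phase geometries, in electronic energy at B3LYP-D3(BJ)/def2-SVP, and is set against the gas phase; the barrier is counted from the minimum at the reactant end of the path; up to 0.5 kcal/mol counts as about the same. For this shift of H5 from C5 to C7, the calculation gives a barrier of 30.9 kcal/mol in the gas phase. In acetonitrile the conductor-like model raises the barrier by 0.3 kcal/mol and SMD raises it by 0.1 kcal/mol: both count as about the same as in the gas phase. In toluene the conductor-like model raises the barrier by 0.2 kcal/mol and SMD leaves it unchanged to the tenth of a kcal/mol: both count as about the same as in the gas phase. Acetonitrile and toluene leave the barrier about where the other does, 0.1 kcal/mol apart, both in the conductor-like model. Charges are IAO charges. The named atoms are the chain carbons C7, C1, C4, C9 and C5 and the hydrogen H5; at them H5-C7 forms, H5-C5 breaks, C5-C9 and C4-C1 each rise to a double bond, and C9-C4 and C1-C7 each drop to a single bond. The named atoms bear about as much charge, whatever its sign, at the transition state as at the reactant end of the path. Take 100 steps computed alike whose named atoms bear about as much charge, signs aside, at the transition state: acetonitrile in the conductor-like model lowers the barrier in 54 of them, leaves it about the same in 33 and raises it in 13; this step is among the 33 with about the same barrier; in SMD acetonitrile leaves this step's barrier about the same.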